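Good morning, and let us begin with what the drawing gives you, namely the groups on the reacting atoms: `C/[CH:8]=[CH:2]\[CH:3]=[CH2:1].C/[N:9]=[CH:4]/C1CC1>>C[C@H:8]1[CH:2]=[CH:3][CH2:1][N:9](C)[C@H:4]1C1CC1`. What sits where? C8 carries a methyl group and C1 is a methylene end. N9 carries a methyl group and C4 carries a cyclopropyl group. Which bonds must form? C8-C4 forms and C1-N9 forms, closing a six-membered ring. C2-C3 rises to a double bond, while C8-C2, C3-C1 and C4-N9 each drop to a single bond. As drawn, from left to right, this step is a hetero-Diels-Alder reaction of a diene with a heterodienophile.

How high should the barrier be? The forecaster reasoned that an imine with a methyl on nitrogen and a cyclopropyl on carbon would match poorly with a plain hydrocarbon diene. The forecaster expected the methyl on C8 to push against the inner hydrogen on C1, and that cost should reach the transition state. And how much energy should the step release? The forecaster reasoned that swapping pi bonds for sigma bonds would pay, but it expected the strong carbon-nitrogen double bond and the substituents on C8 and C4 to keep the release below that of an all-carbon case.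

Now you need one convention: unless something else is named, an energy here is an electronic energy at ωB97M-V/def2-TZVP on geometries from B3LYP-D3(BJ)/def2-SVP in the gas phase and a barrier is counted from the separated molecules. So how high is the saddle point? The calculation finds a barrier of 32.8 kcal/mol in electronic energy above the separated molecules at ωB97M-V/def2-TZVP//B3LYP-D3(BJ)/def2-SVP in the gas phase. The blind forecast of 31.0 kcal/mol for the barrier in electronic energy above the separated molecules at ωB97M-V/def2-TZVP//B3LYP-D3(BJ)/def2-SVP in the gas phase came out 1.8 kcal/mol too low, which counts as a hit.

Now take the kinds of energy one at a time. Add the zero-point term and you have a barrier of 34.9 kcal/mol in electronic energy with zero-point energy above the separated molecules at ωB97M-V/def2-TZVP//B3LYP-D3(BJ)/def2-SVP in the gas phase. Enthalpy comes next, with a barrier of 34.0 kcal/mol in enthalpy above the separated molecules at ωB97M-V/def2-TZVP//B3LYP-D3(BJ)/def2-SVP in the gas phase. Free energy brings a barrier of 48.3 kcal/mol in free energy (harmonic, 1 atm) above the separated molecules at ωB97M-V/def2-TZVP//B3LYP-D3(BJ)/def2-SVP in the gas phase. Treat the low modes differently and you get a barrier of 48.7 kcal/mol in free energy (low modes after Grimme, 1 atm) above the separated molecules at ωB97M-V/def2-TZVP//B3LYP-D3(BJ)/def2-SVP in the gas phase.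

What is a standard state? For dissolved molecules it is the fixed reference concentration at which each species is counted, in place of a fixed gas pressure. On that footing you have a barrier of 46.4 kcal/mol in free energy (harmonic, 1 M) above the separated molecules at ωB97M-V/def2-TZVP//B3LYP-D3(BJ)/def2-SVP in the gas phase. The low-mode treatment then gives a barrier of 46.8 kcal/mol in free energy (low modes after Grimme, 1 M) above the separated molecules at ωB97M-V/def2-TZVP//B3LYP-D3(BJ)/def2-SVP in the gas phase.

What happens if you keep the structures and change the method? Keeping the structures of the saddle point and of the minima on both sides as B3LYP-D3(BJ)/def2-SVP gave them, the barrier in electronic energy above the separated molecules in the gas phase is 26.0 kcal/mol at B3LYP-D3(BJ)/def2-SVP, 29.1 kcal/mol at M06-2X/6-31G(d), 31.0 kcal/mol at ωB97X-D/6-311+G(d,p), 32.5 kcal/mol at ωB97X-D/def2-TZVP and 32.8 kcal/mol at ωB97M-V/def2-TZVP. Now compare each method with the one that made the geometries. In electronic energy in the gas phase, the change from B3LYP-D3(BJ)/def2-SVP to M06-2X/6-31G(d)//B3LYP-D3(BJ)/def2-SVP raises the barrier, counted from the separated molecules, by 3.1 kcal/mol. The next comparison is this one: in electronic energy in the gas phase, the change from B3LYP-D3(BJ)/def2-SVP to ωB97X-D/6-311+G(d,p)//B3LYP-D3(BJ)/def2-SVP raises the barrier, counted from the separated molecules, by 5.0 kcal/mol. Finally, in electronic energy in the gas phase, the change from B3LYP-D3(BJ)/def2-SVP to ωB97X-D/def2-TZVP//B3LYP-D3(BJ)/def2-SVP raises the barrier, counted from the separated molecules, by 6.5 kcal/mol.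

Where does the step lead? The step ends with a reaction energy that comes to -28.5 kcal/mol in electronic energy between the minima at the two ends of the path at ωB97M-V/def2-TZVP//B3LYP-D3(BJ)/def2-SVP in the gas phase. The calculation also has a reaction energy that comes to -25.8 kcal/mol in electronic energy between the minima at the two ends of the path at B3LYP-D3(BJ)/def2-SVP in the gas phase. Its remaining figure is a reaction energy that comes to -31.9 kcal/mol in electronic energy between the separate, relaxed molecules of the two sides at ωB97M-V/def2-TZVP//B3LYP-D3(BJ)/def2-SVP in the gas phase. The blind forecast of -27.0 kcal/mol for the reaction energy in electronic energy between the separate, relaxed molecules of the two sides at ωB97M-V/def2-TZVP//B3LYP-D3(BJ)/def2-SVP in the gas phase came out 4.9 kcal/mol too high.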